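The forecaster could see the two drawn structures, the bonds that change, the method and the medium; it could see no energy, no length and no bond order. The reactant `C#C[C@@:4]12C[O:8][C@@H:9]1C2` is a bicycle. A three-membered carbon ring and a four-membered ring holding O8 share the bond C4-C9. C4 bears the ethynyl group, and C9 bears H9 and is bonded to O8. In the product `C#C[C@@H:4]1C[O+:8]=[C-:9]C1` a five-membered ring remains. C9 is drawn there with a negative formal charge and with a double bond to a positively charged O8, and it has only two neighbours. The former H9 stands on C4. Read off the drawings, C4-C9 breaks, C9-H9 breaks and C4-H9 forms, while C9-O8 rises to a double bond.

The forecaster reasoned that the step is the reverse of the insertion of a divalent carbon into a carbon-hydrogen bond. It reasoned that the forward direction would therefore cost energy, and that the barrier should stand above that cost by whatever the reverse insertion still demands. The forecaster argued that opening the two small rings would drive the cleavage of the shared bond, and that the hydrogen transfer would have to come after it. The forecaster pictured a hydrogen that has to travel between two carbons bonded to each other at the start. It expected the saddle point only once the shared bond was largely broken and H9 was on its way to C4, with a short three-centre bridge between C9, H9 and C4. The forecaster concluded that the transition state would be product-like. From the same reasoning it expected a stretched shared bond and a stretched bond from C9 to H9.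

The geometry comes first. The three atoms C4, H9 and C9 form a three-membered ring at the saddle point, with the changing bond C9-O8 outside it. In the optimised reactant the migrating hydrogen is held with C9-H9 at 1.09 Å at the reactant end of the path, and the saddle point has C9-H9 at 1.41 Å at the transition state. For this bond to hydrogen, the forecast of 1.40 Å for C9-H9 is 0.01 Å shorter than the calculated value and counts as a hit. The new contact of the hydrogen is C4-H9 at 1.36 Å. The bond shared by the two rings starts with C4-C9 at 1.53 Å at the reactant end of the path, and the calculation places C4-C9 at 1.91 Å at the transition state. The forecast of 2.05 Å for C4-C9 is 0.14 Å longer than the calculated value and counts as a hit.

The motion across the saddle point is the next question. The structure has a single imaginary frequency of 1242i cm-1. Within that mode, of the stretching of the three forming and breaking bonds in the imaginary mode, C4-H9 makes up 56%, and of the stretching of the three forming and breaking bonds in the imaginary mode, C9-H9 makes up 43%. For the ring bond, of the stretching of the three forming and breaking bonds in the imaginary mode, C4-C9 makes up 1%.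

How far the bonds have changed is read from bond orders: by bond order is meant the Wiberg bond order in the IAO basis, by charge the IAO charge, at B3LYP-D3(BJ)/def2-SVP. At the bridge, C4-H9 has covered 48% of the way to its product bond order at the transition state, and C9-H9 has covered 52% of the way to its product bond order. Between the two carbons, C4-C9 has covered 53% of the way to its product bond order. The bond to oxygen shows a C9-O8 bond order of 1.08. Over the whole set, on average the three forming and breaking bonds stand at 51% of their change in bond order. As to where the saddle point lies along the path, the blind forecast that the transition state would be late does not hold: this is a central transition state.

The energies remain, and their convention is stated once: what follows is electronic energy at ωB97M-V/def2-TZVP on geometries from B3LYP-D3(BJ)/def2-SVP in the gas phase wherever nothing else is named, with each barrier counted from the minimum at the reactant end of the path. The two minima are separated by a reaction energy in electronic energy between the minima at the two ends of the path at ωB97M-V/def2-TZVP//B3LYP-D3(BJ)/def2-SVP in the gas phase that comes to 7.7 kcal/mol. The climb to the saddle point is a 59.2 kcal/mol barrier in electronic energy above the minimum at the reactant end of the path at ωB97M-V/def2-TZVP//B3LYP-D3(BJ)/def2-SVP in the gas phase. On this height, the blind forecast of 48.0 kcal/mol for the barrier in electronic energy above the minimum at the reactant end of the path at ωB97M-V/def2-TZVP//B3LYP-D3(BJ)/def2-SVP in the gas phase lies 11.2 kcal/mol under the calculated value.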